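Which groups stand at the reacting atoms of the step below, and which bonds are new on the product side?

The groups and the labelled atoms can be read from the reaction as drawn: `C[N+:1](=[CH2:7])[N-:9]C(=O)C(F)(F)F.Fc1cccc([C:6]#[CH:8])c1>>C[N:1]1[CH2:7][CH:8]=[C:6](c2cccc(F)c2)[N:9]1C(=O)C(F)(F)F`.

The step drawn here, read from left to right, is a 1,3-dipolar cycloaddition of an azomethine imine to an alkyne.

The first molecule on the left is the chain C7, N1, N9. C7 is a methylene end, double-bonded to N1. N1 bears a methyl group and a formal positive charge. N9 bears a formal negative charge and a trifluoroacetyl group, whose carbonyl carbon is bonded directly to N9 and carries the trifluoromethyl group.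

The second molecule on the left is a terminal alkyne with a triple bond between C6 and C8. C8 bears one hydrogen. C6 bears a phenyl ring, and that ring has a fluorine meta to the alkyne.

The right side is a single neutral molecule with a five-membered ring of two adjacent nitrogens and three carbons, in the sequence N1, C7, C8, C6, N9. Two bonds form. The new bond C7-C8 joins the methylene end to the hydrogen-bearing alkyne carbon, and the new bond N9-C6 joins the acylated nitrogen to the aryl-bearing alkyne carbon. C7-N1 drops to a single bond, and neither nitrogen has a formal charge on the right. C8-C6 is a double bond in the ring. No pair of atoms bonded on the left stands unbonded on the right.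

By reaction energy is meant the difference between the separate, relaxed molecules of the two sides; the energies are electronic, in the gas phase; the two levels differ in how the energy is computed, not in the structures: the geometries are those of B3LYP-D3(BJ)/def2-SVP.

This step's reaction energy is -54.6 kcal/mol at M06-2X/def2-TZVP and -58.5 kcal/mol at ωB97M-V/def2-TZVP, a shift of -3.9 kcal/mol.

Over 448 counted steps of this class, the median shift is -3.5 kcal/mol and eight of ten fall between -4.1 kcal/mol and -2.6 kcal/mol; this step, one of those counted, lies inside that span.

Given a further step of the class, the class's rule gives that step's reaction energy at ωB97M-V/def2-TZVP as the one at M06-2X/def2-TZVP less 3.5 kcal/mol, usually to within 0.9 kcal/mol, that span's farthest reach from its median; what the margin covers is the shift's spread among the counted steps, not the error of either level.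

Applied to this step, the rule turns -54.6 kcal/mol into -58.1 kcal/mol (less 3.5 kcal/mol), against -58.5 kcal/mol at ωB97M-V/def2-TZVP; the two values lie 0.4 kcal/mol apart, inside the margin; if the 3.5 kcal/mol is left out, the gap comes to 3.9 kcal/mol.

How often such an estimate holds was counted on some computed cases of the class; for further cases it may hold less often.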